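On seeing `COc1ccc([Se:6]C)cc1.[CH2:7]1[O:4][O:2]1>>COc1ccc([Se@@:6](C)=[O:4])cc1.[CH2:7]=[O:2]`, the forecaster thought of the selenium lone pair attacking one oxygen of the peroxide ring. The step drawn here, read from left to right, is an oxidation of a selenide to the selenoxide by a dioxirane. Partner A is `COc1ccc([Se:6]C)cc1`, which bears Se6, and partner B is `[CH2:7]1[O:4][O:2]1`, which bears O2, O4 and C7.

Partner A carries a methoxy group para to the selenium, and the selenium atom also bears a methyl group. Partner B is a three-membered ring of one carbon and two oxygens. As drawn, Se6-O4 forms, O4-O2 breaks, O4-C7 breaks, and O2-C7 rises to a double bond. O4 leaves the ring for Se6, and O2 stays on C7 as the oxygen of formaldehyde.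

The forecaster reasoned that the lone pair would push electron density into the antibonding orbital of O4-O2. It reasoned that O4-O2 should be the bond to lengthen most. It argued that O4-C7 would need to break only once the oxygen was on its way to selenium, so that bond should stay nearly intact at the transition state. Selenium was thought to be large, soft and highly polarizable, a strong nucleophile toward a peroxide oxygen. The forecaster judged that the para-methoxy group would raise the energy of the selenium lone pair further. The forecaster mistakenly assumed that the parent dioxirane would be the most reactive member of its class, when fluorinated dioxiranes are in fact more reactive. The forecaster concluded that so nucleophilic a partner and so electrophilic a ring should give a very exothermic transfer, and that the transition state should lie early. It pictured the selenium-oxygen distance as still long at that point. The forecaster expected a fast step from the complex of the two partners.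

Geometry comes first, beginning with the peroxide link. The path opens with O4-O2 at 1.49 Å at the reactant end of the path, and next comes O4-O2 at 1.73 Å at the transition state. The forecast of 1.90 Å for O4-O2 proved 0.17 Å too long. The other ring bond at O4 enters with O4-C7 at 1.38 Å at the reactant end of the path and reaches O4-C7 at 1.39 Å at the transition state. The forecast of 1.43 Å for O4-C7 proved 0.04 Å too long, which counts as a hit. The new contact to selenium has Se6-O4 at 2.45 Å, and the path ends with Se6-O4 at 1.67 Å at the product end of the path.

The look of the transition state needs the bond orders. In what comes next, by bond order is meant the Wiberg bond order in the IAO basis, by charge the IAO charge, at B3LYP-D3(BJ)/def2-SVP. The optimised structure has a bond order of 0.28 for Se6-O4 at the transition state, a bond order of 0.67 for O4-O2 and a bond order of 0.94 for O4-C7. The remaining ring bond stands with a bond order of 1.03 for O2-C7. Measured against the whole path, Se6-O4 stands at 24% of its change in bond order, while O4-O2 stands at 32% of its change in bond order. O4-C7 stands at 1% of its change in bond order, and the three forming and breaking bonds have made 19% of their change in bond order on average. The blind forecast that the transition state would be early holds: this is an early transition state. O4-O2 is further along than O4-C7 at the transition state, and at the transition state, Se6-O4 is further along than O4-C7. Along the path O4-O2 changes before O4-C7. The path runs in one stage.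

Charges come next, each atom beside its own starting value. The selenium centre carries a charge of 0.14 e on Se6 at the reactant end of the path and then a charge of 0.37 e on Se6 at the transition state. The travelling oxygen carries a charge of -0.23 e on O4 at the reactant end of the path and then a charge of -0.33 e on O4 at the transition state. The oxygen that stays on carbon carries a charge of -0.22 e on O2 at the reactant end of the path and then a charge of -0.35 e on O2 at the transition state. Between the partners, partner A has given up 0.29 e of charge at the transition state, and partner B has taken up 0.29 e of charge at the transition state.

The frontier orbitals of the two partners follow. The calculation places the HOMO of partner A at -5.7 eV at B3LYP-D3(BJ)/def2-SVP, and beside it stands the LUMO of partner B at -0.8 eV at B3LYP-D3(BJ)/def2-SVP. The gap from the HOMO of partner A to the LUMO of partner B at B3LYP-D3(BJ)/def2-SVP, 4.9 eV, is smaller than the gap from the HOMO of partner B to the LUMO of partner A at B3LYP-D3(BJ)/def2-SVP, 7.2 eV.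

Energies come last. The setting, unless another is named: free energy (harmonic, 1 M), ωB97M-V/def2-TZVP//B3LYP-D3(BJ)/def2-SVP, the gas phase, with a barrier measured from the complex of the two partners. The electronic distortion energy of partner B at B3LYP-D3(BJ)/def2-SVP in the gas phase, 11.4 kcal/mol, is larger than that of partner A, 0.4 kcal/mol. Against this distortion stands an electronic interaction energy of -15.9 kcal/mol between the two distorted partners at the transition state at B3LYP-D3(BJ)/def2-SVP in the gas phase. Between the two ends, the calculation has a -36.6 kcal/mol reaction energy between the minima at the two ends of the path, in free energy (harmonic, 1 M) at ωB97M-V/def2-TZVP//B3LYP-D3(BJ)/def2-SVP in the gas phase. The step itself has a 14.3 kcal/mol barrier above the complex of the two partners, in free energy (harmonic, 1 M) at ωB97M-V/def2-TZVP//B3LYP-D3(BJ)/def2-SVP in the gas phase. The blind forecast of 7.0 kcal/mol for the barrier in free energy (harmonic, 1 M) above the complex of the two partners at ωB97M-V/def2-TZVP//B3LYP-D3(BJ)/def2-SVP in the gas phase proved 7.3 kcal/mol too low.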